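I start with the groups beside the reacting atoms in this reaction: `C[C:12]1=[CH:1][CH:3]=[C:11](C(=O)C(F)(F)F)[CH2:7][CH2:6]1.N#C/[CH:5]=[CH:13]/C#N>>C[c:12]1[cH:1][cH:3][c:11](C(=O)C(F)(F)F)[cH:7][cH:6]1.N#C[CH2:5][CH2:13]C#N`. As drawn, from left to right, this step is a transfer of two hydrogens from a dihydroarene to an alkene, drawn as one step.

The hydrogen source, `C[C:12]1=[CH:1][CH:3]=[C:11](C(=O)C(F)(F)F)[CH2:7][CH2:6]1`, is a six-membered carbon ring with two neighbouring methylene carbons, C7 and C6. C7 is bonded to C11, which carries a trifluoroacetyl group. C6 is bonded to C12, which carries a methyl group. The other side of the ring is a conjugated diene: C12 is double-bonded to C1, C1 is single-bonded to C3, and C3 is double-bonded to C11. Each methylene carbon has two hydrogens, and I name one on each: H7 on C7 and H6 on C6.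

The hydrogen acceptor, `N#C/[CH:5]=[CH:13]/C#N`, is a trans alkene. Each of its alkene carbons, C5 and C13, carries one hydrogen and one cyano group.

H7 passes from C7 to C5: H7-C7 breaks and H7-C5 forms. H6 passes from C6 to C13: C6-H6 breaks and H6-C13 forms. C5-C13 drops to a single bond. In the ring, C7-C6, C7-C11, C6-C12 and C1-C3 gain double-bond character, and C12-C1 and C3-C11 give up their drawn double bonds to become benzene ring bonds.

What is new on the right is that benzene ring in `C[c:12]1[cH:1][cH:3][c:11](C(=O)C(F)(F)F)[cH:7][cH:6]1`, where C7 and C6 now keep one hydrogen each, and the saturated chain of `N#C[CH2:5][CH2:13]C#N`, where C5 and C13 each bear two hydrogens and a cyano group.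

Geometries from B3LYP-D3(BJ)/def2-SVP; on them electronic energies in the gas phase, barriers from the separated molecules. +10.1 kcal/mol: by so much this step's barrier moves from B3LYP-D3(BJ)/def2-SVP, 20.8 kcal/mol, to ωB97M-V/def2-TZVP, 30.9 kcal/mol. In its class 50 steps are computed alike, median move +11.4 kcal/mol; eight of ten moves range from +10.8 kcal/mol to +12.1 kcal/mol: this step lies under the lower end of that span. The ωB97M-V/def2-TZVP barrier of a next step computed alike is estimated from its B3LYP-D3(BJ)/def2-SVP barrier by adding the class's median, and 0.7 kcal/mol is the allowance: for eight of ten or more of the counted steps the allowance was enough. Before anything is added, this step's two barriers stand 10.1 kcal/mol apart; the class's median added gives a sum of 32.2 kcal/mol, 1.3 kcal/mol away: outside the allowance. The 50 steps counted include this step.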